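`F/[CH:4]=[CH:3]/[CH:7]=[CH2:9].CNC(=O)[CH:6]=[CH2:1]`

Two carbon-carbon bonds have to be made in this step: C9-C1 forms, and C4-C6 forms. The diene `F/[CH:4]=[CH:3]/[CH:7]=[CH2:9]` offers its terminal carbons, C9 and the fluorine-bearing C4, to the alkene carbons C1 and C6 of `CNC(=O)[CH:6]=[CH2:1]`, where C6 carries the methylamide group. Within the diene, C9-C7 drops to a single bond and C3-C4 drops to a single bond, while C7-C3 rises to a double bond. In the acrylamide, C1-C6 drops to a single bond. No bond is broken outright. The product `CNC(=O)[C@@H]1CCC=C[C@H]1F` is a cyclohexene with the fluorine and the amide group on neighbouring ring carbons.

At the saddle point the reacting atoms form a ring of six atoms; the diene is s-cis and the approach is exo. The saddle point and the minima on both sides of it were optimised at B3LYP-D3(BJ)/def2-SVP in the gas phase. Every further level treated below is a single-point evaluation on those structures.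

What this case can show is limited to one matter. How high is the barrier of this step, and how does its value depend on the level named beside it? What does each change of level do to the number? A convention is needed to begin with: unless something else is named, an energy here is an electronic energy at B3LYP-D3(BJ)/def2-SVP in the gas phase, and a barrier is counted from the separated molecules.

The shifts are taken in turn, each counted from the level of the geometries. For the Minnesota level, going from B3LYP-D3(BJ)/def2-SVP to M06-2X/def2-TZVP//B3LYP-D3(BJ)/def2-SVP, in electronic energy in the gas phase, raises the barrier, counted from the separated molecules, by 5.6 kcal/mol. For the next level of the same basis set, going from B3LYP-D3(BJ)/def2-SVP to PBE0-D3(BJ)/def2-TZVP//B3LYP-D3(BJ)/def2-SVP, in electronic energy in the gas phase, raises the barrier, counted from the separated molecules, by 1.3 kcal/mol. For the third level of that basis set, going from B3LYP-D3(BJ)/def2-SVP to ωB97M-V/def2-TZVP//B3LYP-D3(BJ)/def2-SVP, in electronic energy in the gas phase, raises the barrier, counted from the separated molecules, by 6.9 kcal/mol. Keeping the basis set of the geometries, going from B3LYP-D3(BJ)/def2-SVP to ωB97X-D/def2-SVP//B3LYP-D3(BJ)/def2-SVP, in electronic energy in the gas phase, raises the barrier, counted from the separated molecules, by 4.0 kcal/mol.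

These are differences for one saddle point, and nothing is claimed here about any other reaction or about which value is right. The barriers themselves come in the same order of levels: keeping the structures of the saddle point and of the minima on both sides as B3LYP-D3(BJ)/def2-SVP gave them, the barrier in electronic energy above the separated molecules in the gas phase is 9.0 kcal/mol at B3LYP-D3(BJ)/def2-SVP, 14.6 kcal/mol at M06-2X/def2-TZVP, 10.4 kcal/mol at PBE0-D3(BJ)/def2-TZVP, 15.9 kcal/mol at ωB97M-V/def2-TZVP and 13.1 kcal/mol at ωB97X-D/def2-SVP.

The reaction energies are a separate matter. How does the energy of the cyclohexene stand against that of the two separate reactants? At the level of the geometries, ring formation comes with a reaction energy in electronic energy between the separate, relaxed molecules of the two sides at B3LYP-D3(BJ)/def2-SVP in the gas phase that comes to -49.0 kcal/mol. The same structures yield a reaction energy in electronic energy between the separate, relaxed molecules of the two sides at M06-2X/def2-TZVP//B3LYP-D3(BJ)/def2-SVP in the gas phase that comes to -47.4 kcal/mol. Next stands a reaction energy in electronic energy between the separate, relaxed molecules of the two sides at PBE0-D3(BJ)/def2-TZVP//B3LYP-D3(BJ)/def2-SVP in the gas phase that comes to -51.6 kcal/mol. The fourth evaluation has a reaction energy in electronic energy between the separate, relaxed molecules of the two sides at ωB97M-V/def2-TZVP//B3LYP-D3(BJ)/def2-SVP in the gas phase that comes to -49.5 kcal/mol. The remaining one has a reaction energy in electronic energy between the separate, relaxed molecules of the two sides at ωB97X-D/def2-SVP//B3LYP-D3(BJ)/def2-SVP in the gas phase that comes to -56.1 kcal/mol.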